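`Br[C:5]1=[CH:6][C@H:2]2O[C@@H:3]1[CH:8]=[CH:4]2`

Bromine first. It sits on C5, and it is the only group in the molecule that is not hydrogen. C5 carries a double bond to C6 and a single bond to C3. C3 is a bridgehead, and C2 is the other one. C6 is bonded to C2, so the bromine-bearing alkene links the two bridgeheads. An oxygen links them too. The third link is C4 and C8, a second alkene, with C4 on C2 and C8 on C3. Hydrogen alone sits on C4 and C8. That is everything next to the reacting atoms.

Here is the step as drawn: `Br[C:5]1=[CH:6][C@H:2]2O[C@@H:3]1[CH:8]=[CH:4]2>>Br[c:5]1[cH:6][cH:2]o[cH:3]1.[CH:4]#[CH:8]`. The right side shows two molecules, the furan `Brc1ccoc1` and the alkyne `C#C`.

As drawn, from left to right, this step is a retro-Diels-Alder loss of an alkyne from a 7-oxanorbornadiene to a furan.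

I read the bonds off the drawing. Two bonds break: C2-C4 and C3-C8. No bond forms as drawn. C8-C4 is drawn double on the left and triple on the right. On the left, C2-C6 and C5-C3 are drawn single and C6-C5 is drawn double. On the right, all three lie in the furan ring, which has five members. The bromine stays on C5. I commit to that list.

Now I turn to what a forecaster expected from these structures alone. The forecaster judged the step to be close to thermoneutral. It reasoned that the release of the bicycle and the new furan ring would pay for the costly alkyne. It guessed a definite figure for the barrier. The two breaking bonds should differ, it argued, because of the bromine. It reasoned that stretching C2-C4 would spread electron density over C2, C6 and C5. That would put the bromine at a terminus of the allyl unit. A bromine there should stabilise the partial charge. Stretching C3-C8 would put the bromine at the centre of the fragment, and it should help less there. So the forecaster expected C2-C4 to lengthen ahead of C3-C8. The forecaster concluded that a roughly thermoneutral step should have a central transition state. It expected a single concerted stage through one transition state, with no intermediate.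

Now I walk the path. One convention comes before any energy: barriers are counted from the minimum at the reactant end of the path; unless something else is named they are given in electronic energy, in the gas phase, at B3LYP-D3(BJ)/def2-SVP. For the bonds, the charges are IAO charges and the bond orders are of Wiberg's kind, in the IAO basis.

What do I want to see? The two breaking bonds and the energy that goes with them. I go to the top of the climb. In the calculation, at 51% of the stretch of the path in which the bonds change the electronic energy at B3LYP-D3(BJ)/def2-SVP in the gas phase is 37.3 kcal/mol above the minimum at the reactant end of the path, with C2-C4 at 2.18 Å (bond order 0.40), C3-C8 at 2.12 Å (0.42).

Where exactly is the saddle point? The transition state comes at 53% of the stretch of the path in which the bonds change. On its placing, the blind forecast that the transition state would be central does not hold: judged by how far the bond changes have come, the transition state is late.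

How high is it? The calculation gives a 37.3 kcal/mol barrier in electronic energy above the minimum at the reactant end of the path at B3LYP-D3(BJ)/def2-SVP in the gas phase. Right beside it stands a 42.0 kcal/mol barrier in electronic energy above the minimum at the reactant end of the path at ωB97M-V/def2-TZVP//B3LYP-D3(BJ)/def2-SVP in the gas phase. The blind forecast of 34.0 kcal/mol for the barrier in electronic energy above the minimum at the reactant end of the path at B3LYP-D3(BJ)/def2-SVP in the gas phase was 3.3 kcal/mol too low.

Next question: do the two bonds change together or one after the other? C2-C4 reaches half of its change at 45% of the stretch of the path in which the bonds change, and C3-C8 reaches half of its change at 47% of that stretch. At the transition state, C2-C4 and C3-C8 are about equally far along. On the sequence itself, the blind forecast that C2-C4 would change before C3-C8 along the path stays open: the calculation does not settle it.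

How many stages are there? The forecast that the path would run in one stage holds: the path has a single stage.

I move past the saddle point and read the same two bonds again. Far down the stretch, at 95% of the stretch of the path in which the bonds change the electronic energy at B3LYP-D3(BJ)/def2-SVP in the gas phase is 22.9 kcal/mol above the minimum at the reactant end of the path, with C2-C4 at 2.60 Å (bond order 0.06), C3-C8 at 2.56 Å (0.06).

At 95% of that stretch the path is not yet at its end: the energy there lies 10.5 kcal/mol above the minimum at the product end of the path.

The calculation assigns the step a 12.4 kcal/mol reaction energy in electronic energy between the minima at the two ends of the path at B3LYP-D3(BJ)/def2-SVP in the gas phase. At this level, the step is more uphill than the forecaster's guess of close to thermoneutral.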